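Bonds to make and break, read off `C/[N:3]=[C:2](O)/[N:1]=[CH:5]/N>>C[N:3]1[C:2](O)=[N:1][C@H:5]1N`: C5-N3 has to be made, and nothing has to be broken outright. Its class: steps of two public data sets, computed anew, in which bonds between the same elements form, break and change their order in the same pattern.

Reactant first, for my own reference. It is an open chain, and the four atoms that matter lie in a row: N3, C2, N1, C5. Along that row the bonds run double, single, double. N3 carries a methyl group and is otherwise attached to C2 alone. C2 carries a hydroxyl group. N1 has no substituent at all, just its two neighbours C2 and C5. C5 carries one hydrogen and an amino group. N3 and C5 are the two ends of the row, so the new bond joins end to end.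

The three other changes are changes of order. C2-N3 drops to a single bond. C2-N1 rises to a double bond. C5-N1 drops to a single bond. Reactant and product are isomers, and no hydrogen changes place: the hydroxyl group stays on C2, the amino group stays on C5, and the methyl group stays on N3.

At the saddle point the reacting atoms form a ring of four atoms.

The product is a closed four-membered ring of N3, C2, N1 and C5, and the one double bond left in it lies inside the ring. N3 now bears three single bonds, to the methyl group, C2 and C5. C5 now bears four different substituents, hydrogen, the amino group, N1 and N3, and it is drawn as a stereocentre.

Both barriers are electronic energies in the gas phase, counted from the minimum at the reactant end of the path, on geometries from B3LYP-D3(BJ)/def2-SVP.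

The barrier of this step: 31.5 kcal/mol at B3LYP/def2-SVP; 31.4 kcal/mol at B3LYP-D3(BJ)/def2-SVP; the move, -0.1 kcal/mol.

Its class, 33 steps computed alike, has a median of -0.2 kcal/mol for that change, with eight of ten from -0.5 kcal/mol to +0.1 kcal/mol: this step lies inside that span.

The class's median move, -0.2 kcal/mol, is small: what counts on a next step of this class computed alike is the allowance: the barrier at B3LYP/def2-SVP with the median added came within 0.3 kcal/mol of the barrier at B3LYP-D3(BJ)/def2-SVP in eight of ten or more of these steps.

For this step too the sum came within the allowance: 31.3 kcal/mol, 0.1 kcal/mol from its barrier at B3LYP-D3(BJ)/def2-SVP; with nothing added the two barriers lie 0.1 kcal/mol apart; this step is itself among the 33 steps counted.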